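Student: What happens, bond by bond, when these two molecules react: `C[C:1](C)=[O+:9][O-:3].Fc1cc(F)cc(CC[SH:5])c1>>C[C:1](C)([O:9][OH:3])[S:5]CCc1cc(F)cc(F)c1`?

Tutor: Let us start with the frontier orbitals of the two molecules, and with who is who. Partner A is `C[C:1](C)=[O+:9][O-:3]`, which bears C1, O3 and O9, and partner B is `Fc1cc(F)cc(CC[SH:5])c1`, which bears H5 and S5. One convention for all that comes: unless something else is named, an energy here is an electronic energy at ωB97X-D/def2-SVP on geometries from B3LYP-D3(BJ)/def2-SVP in the gas phase and a barrier is counted from the separated molecules. Partner A has the HOMO of partner A at -6.0 eV at B3LYP-D3(BJ)/def2-SVP and the LUMO of partner A at -1.6 eV at B3LYP-D3(BJ)/def2-SVP. Partner B has the HOMO of partner B at -6.5 eV at B3LYP-D3(BJ)/def2-SVP and the LUMO of partner B at -0.8 eV at B3LYP-D3(BJ)/def2-SVP. Which filled orbital lies closer to which empty one? The gap from the HOMO of partner A to the LUMO of partner B at B3LYP-D3(BJ)/def2-SVP, 5.2 eV, is larger than the gap from the HOMO of partner B to the LUMO of partner A at B3LYP-D3(BJ)/def2-SVP, 4.9 eV.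

As drawn, from left to right, this step is an addition of the S-H bond of a single thiol molecule across a carbonyl oxide, computed in the gas phase.

Now read the drawing slowly. C1 carries two methyl groups and a double bond to O9. O9 bears a formal plus charge and is bonded to O3, which bears a formal minus charge. In the other molecule, S5 carries H5 and a two-carbon chain, and that chain ends in a benzene ring with two fluorine atoms. On the product side, C1-S5 forms, O3-H5 forms and S5-H5 breaks. C1-O9 drops to a single bond. That leaves several open questions. How far apart are the reacting atoms at the saddle point? How far has each bond travelled there? Does H5 move in its own stage, or in the same motion as the sulfur attack on carbon?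

The optimised transition state has C1-S5 at 2.69 Å and O3-H5 at 1.49 Å and S5-H5 at 1.49 Å at the transition state, and it carries a single imaginary frequency of 451i cm-1. To put the change on a scale, the bond orders are of Wiberg's kind, in the IAO basis, at B3LYP-D3(BJ)/def2-SVP. The saddle point then has a bond order of 0.23 for C1-S5 at the transition state, a bond order of 0.26 for O3-H5 and a bond order of 0.70 for S5-H5. Next comes the comparison of the two new bonds: the bond order of C1-S5 at the transition state, 0.23, and that of O3-H5, 0.26, are about the same. And where does the saddle point lie between the two ends of the path? On average the three forming and breaking bonds stand at 24% of their change in bond order at the transition state, and the transition state is early.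

What about the hydrogen on its way from sulfur to oxygen? Along the path O3-H5 and S5-H5 change together, and O3-H5 and S5-H5 are about equally far along at the transition state. Which atoms carry the motion across the saddle point? Of the stretching of the three forming and breaking bonds in the imaginary mode, O3-H5 makes up 70%. And how many stages does the path have? Along the path the bonds change in one stage.

What does it cost to bend each molecule into its saddle-point shape, and what comes back once they touch? The electronic distortion energy of partner A at B3LYP-D3(BJ)/def2-SVP in the gas phase, 9.4 kcal/mol, is larger than that of partner B, 4.5 kcal/mol. On the other side of the ledger stands an electronic interaction energy of -22.9 kcal/mol between the two distorted partners at the transition state at B3LYP-D3(BJ)/def2-SVP in the gas phase.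

How high is the barrier, then? The calculation gives a barrier that comes to 6.0 kcal/mol above the complex of the two partners, in electronic energy at ωB97X-D/def2-SVP//B3LYP-D3(BJ)/def2-SVP in the gas phase. The same saddle point also appears as a barrier that comes to -5.3 kcal/mol above the separated molecules, in electronic energy at ωB97X-D/def2-SVP//B3LYP-D3(BJ)/def2-SVP in the gas phase. One caution: in a basis of this size each partner borrows the other's basis functions once the two are close, which lowers the complex and the transition state by a few kcal/mol against the separated molecules (basis-set superposition). Counted from the separated molecules this barrier is negative: the two first bind to a complex 11.3 kcal/mol below them, and the saddle point still lies below where they started.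

Where does the step end? The two new bonds arrive with C1-S5 measuring 1.88 Å at the product end of the path and O3-H5 measuring 0.98 Å. For the whole step, the calculation finds a reaction energy that comes to -44.5 kcal/mol between the separate, relaxed molecules of the two sides, in electronic energy at ωB97X-D/def2-SVP//B3LYP-D3(BJ)/def2-SVP in the gas phase.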